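Which bonds have to be made and broken, label by label, is read from the reaction as drawn: `CC(=O)[N-:2][N+:7](C)=[CH2:6].C[CH:8]=[CH2:9]>>CC(=O)[N:2]1[N:7](C)[CH2:6][CH2:9][C@@H:8]1C`. The step drawn here, read from left to right, is a 1,3-dipolar cycloaddition of an azomethine imine to an alkene. Two bonds form, C6-C9 and N2-C8, and no bond breaks outright. C6-N7 drops to a single bond, and C9-C8 drops to a single bond. The azomethine imine `[CH2:6]=[N+:7](C)[N-:2]C(C)=O` is a chain of three reacting atoms: N2 carries an acetyl group and a formal negative charge, the middle atom N7 carries a methyl group and a formal positive charge, and C6 is a methylene end joined to N7 by a double bond. The alkene `[CH2:9]=[CH:8]C` is propene, in which C9 is a methylene end and C8 carries one hydrogen and a methyl group. The product `CC(=O)[N:2]1[C@@H:8](C)[CH2:9][CH2:6][N:7]1C` is a neutral molecule with a five-membered ring made up of N2, N7, C6, C9 and C8. In that ring, C8 is a stereocentre drawn with a defined configuration, bearing N2, C9, the methyl group and one hydrogen. As its zero a barrier has the separated molecules; the geometries are those optimised in the gas phase, and a solvent model enters by single-point energies on them; the level is B3LYP-D3(BJ)/def2-SVP throughout, and the kind of energy is electronic. This step's barrier stands at 7.0 kcal/mol in the gas phase and at 7.9 kcal/mol in a conductor-like polarizable continuum model of toluene; that makes a shift of +0.9 kcal/mol. Among the steps counted for the class, 222 in all, the median of the shifts is +1.6 kcal/mol, and +0.8 kcal/mol to +2.6 kcal/mol is the span of eight in ten; this step is one of the counted; it lies within that span. If a further step of this class is in question, the barrier in the conductor-like model of toluene is estimated as the one in the gas phase plus 1.6 kcal/mol, the margin being 1.0 kcal/mol (so far does the span reach from its median); the margin tells how well the one medium's barrier can stand in for the other's, nothing on the continuum model's accuracy; the margin of this class is larger than half of its median shift (1.0 kcal/mol against 1.6 kcal/mol): in eight of ten counted steps the barrier shifts the same way, by +0.8 kcal/mol at one end and +2.6 kcal/mol at the other. Taking this step as the case, 7.0 kcal/mol plus 1.6 kcal/mol is 8.6 kcal/mol; the calculation in the conductor-like model of toluene gives 7.9 kcal/mol, a distance of 0.7 kcal/mol, inside the margin; without the 1.6 kcal/mol of the rule the gap is 0.9 kcal/mol. The transition state computed for this step is the endo one; the exo one lies lower in energy.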